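Both reacting sites stand in the drawn reaction: `Fc1cc(F)c[n:7]c1.CC(C)[C:3](=[O:1])[O:9][OH:4]>>Fc1cc(F)c[n+:7]([O-:4])c1.CC(C)[C:3]([OH:1])=[O:9]`. As drawn, from left to right, this step is an oxidation of a pyridine at nitrogen to its N-oxide by a peracid. In `Fc1c[n:7]cc(F)c1`, N7 is the only nitrogen of a six-membered ring and bears no hydrogen and no substituent. Its two ring neighbours are carbons with one hydrogen each. The next carbon on either side carries a fluorine atom, and one further ring carbon with its hydrogen lies between these two fluorine-bearing carbons. In `CC(C)[C:3](=[O:1])[O:9][OH:4]`, C3 carries an isopropyl group, a double bond to O1 and a single bond to O9. O9 is joined to O4 by the peroxide link, and O4 carries H4 as its only other partner. O4 ends the chain, and O1 stands two atoms away from it, through O9 and C3. At the reacting atoms, two bonds break, O4-O9 and O4-H4, and two bonds form, N7-O4 and H4-O1. C3-O1 drops to a single bond, and O9-C3 rises to a double bond. In `[O-:4][n+:7]1cc(F)cc(F)c1`, the new bond joins the ring nitrogen to an oxygen that has no other partner: N7 now bears a formal positive charge and O4 a formal negative charge. The other product, `CC(C)[C:3](=[O:9])[OH:1]`, is a carboxylic acid, in which O1 is now the hydroxyl oxygen and O9 the carbonyl oxygen. Both barriers count from the separated molecules, at B3LYP-D3(BJ)/def2-SVP, with geometries and harmonic frequencies of that level, as ideal gases at 298.15 K and 1 atm each; in this class two molecules meet at the saddle point. A Gibbs free energy of activation adds to the electronic barrier the changes in zero-point energy, thermal enthalpy and, times minus the temperature, entropy. A correction of +10.2 kcal/mol leads from this step's barrier of 15.9 kcal/mol in electronic energy to 26.1 kcal/mol in free energy. Two molecules become one unit at the saddle point, so free motion turns into vibration: the entropy term alone comes to +10.5 kcal/mol. +10.2 kcal/mol is the median correction over 58 of the class's steps, and +9.7 kcal/mol to +12.4 kcal/mol holds four in five of them; the step told here lies inside that range. Adding 10.2 kcal/mol to the electronic barrier of each of these steps gave the one in free energy to within 2.2 kcal/mol in at least four cases in five: the margin to keep. Checked on this step itself: 26.1 kcal/mol from the rule, 26.1 kcal/mol from the calculation, a distance of 0.0 kcal/mol, inside the margin.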